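How far does the barrier of this step differ from one level of theory to another?

Start with the ring of atoms in which the bonds change, and take it from the reaction as drawn: `C=C[C:1]([CH:5]=[CH2:9])=[O:8].c1ccc(S[CH:3]=[CH2:2])cc1>>C=C[C:1]1=[CH:5][CH2:9][CH2:2][C@@H:3](Sc2ccccc2)[O:8]1`. In the first molecule, O8 and C1 are the carbonyl group, and C5 and C9 are the vinyl group joined to it. In the second molecule, C2 and C3 are the two alkene carbons, and C3 carries the phenylthio group. At the saddle point these six reacting atoms form a ring, running O8, C1, C5, C9, C2, C3 and back to O8. As drawn, from left to right, this step is a hetero-Diels-Alder reaction of a heterodiene with an alkene. Two bonds form: C9-C2 and O8-C3. In the same step C1-O8 drops to a single bond, C9-C5 drops to a single bond, C2-C3 drops to a single bond, and C5-C1 rises to a double bond. The transition state is endo, with phenylthio as the reference group.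

The saddle point and the minima on both sides were optimised at B3LYP-D3(BJ)/def2-SVP, and every other level is a single point on those geometries. What does another basis set do to this barrier? What does another functional do? And how high does the barrier stand at each level?

Unless the sentence names something else, read every energy as electronic energy at B3LYP-D3(BJ)/def2-SVP in the gas phase and every barrier as measured from the separated molecules.

Begin with the two single points that keep the functional of the geometry's own level and use another basis set. Going from B3LYP-D3(BJ)/def2-SVP to B3LYP-D3(BJ)/6-31G(d)//B3LYP-D3(BJ)/def2-SVP, in electronic energy in the gas phase, moves the barrier, counted from the separated molecules, by 0.8 kcal/mol: the two values count as about the same. The second of these is the triple-zeta basis: going from B3LYP-D3(BJ)/def2-SVP to B3LYP-D3(BJ)/def2-TZVP//B3LYP-D3(BJ)/def2-SVP, in electronic energy in the gas phase, raises the barrier, counted from the separated molecules, by 3.9 kcal/mol.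

A second functional comes next, on each of the two basis sets in turn. Going from B3LYP-D3(BJ)/def2-SVP to PBE0-D3(BJ)/def2-SVP//B3LYP-D3(BJ)/def2-SVP, in electronic energy in the gas phase, lowers the barrier, counted from the separated molecules, by 2.4 kcal/mol. On the triple-zeta basis, going from B3LYP-D3(BJ)/def2-SVP to PBE0-D3(BJ)/def2-TZVP//B3LYP-D3(BJ)/def2-SVP, in electronic energy in the gas phase, moves the barrier, counted from the separated molecules, by 0.6 kcal/mol: the two values count as about the same.

A third functional closes the series. Going from B3LYP-D3(BJ)/def2-SVP to ωB97M-V/def2-TZVP//B3LYP-D3(BJ)/def2-SVP, in electronic energy in the gas phase, raises the barrier, counted from the separated molecules, by 8.7 kcal/mol.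

Now the barriers themselves, in the same order of levels. In the calculation, one set of structures, the saddle point and the minima on both sides as optimised at B3LYP-D3(BJ)/def2-SVP, gives a barrier in electronic energy above the separated molecules in the gas phase of 5.9 kcal/mol at B3LYP-D3(BJ)/def2-SVP, 6.7 kcal/mol at B3LYP-D3(BJ)/6-31G(d), 9.8 kcal/mol at B3LYP-D3(BJ)/def2-TZVP, 3.5 kcal/mol at PBE0-D3(BJ)/def2-SVP, 6.5 kcal/mol at PBE0-D3(BJ)/def2-TZVP and 14.6 kcal/mol at ωB97M-V/def2-TZVP.

The reaction energies come in that order too. The geometry's own level yields a -34.7 kcal/mol reaction energy at B3LYP-D3(BJ)/def2-SVP in the gas phase, in electronic energy, between the separate, relaxed molecules of the two sides. Beside it stands a -34.5 kcal/mol reaction energy at B3LYP-D3(BJ)/6-31G(d)//B3LYP-D3(BJ)/def2-SVP in the gas phase, in electronic energy, between the separate, relaxed molecules of the two sides. Next comes a -27.3 kcal/mol reaction energy at B3LYP-D3(BJ)/def2-TZVP//B3LYP-D3(BJ)/def2-SVP in the gas phase, in electronic energy, between the separate, relaxed molecules of the two sides. The second functional brings a -43.6 kcal/mol reaction energy at PBE0-D3(BJ)/def2-SVP//B3LYP-D3(BJ)/def2-SVP in the gas phase, in electronic energy, between the separate, relaxed molecules of the two sides. On the triple-zeta basis it brings a -37.8 kcal/mol reaction energy at PBE0-D3(BJ)/def2-TZVP//B3LYP-D3(BJ)/def2-SVP in the gas phase, in electronic energy, between the separate, relaxed molecules of the two sides. The series ends with a -33.4 kcal/mol reaction energy at ωB97M-V/def2-TZVP//B3LYP-D3(BJ)/def2-SVP in the gas phase, in electronic energy, between the separate, relaxed molecules of the two sides.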